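Which groups sit on the reacting atoms can be read from the reaction as drawn: `C/[C:2](=[N:4]\C1CC1)[N-:3][N+:1]#[C:8]c1cccc([N+](=O)[O-])c1>>C[c:2]1[n:4](C2CC2)[c:8](-c2cccc([N+](=O)[O-])c2)[n:1][n:3]1`. The step drawn here, read from left to right, is a ring closure of an N-imidoyl nitrile imine to a 4H-1,2,4-triazole. In the reactant `C/[C:2](=[N:4]\C1CC1)[N-:3][N+:1]#[C:8]c1cccc([N+](=O)[O-])c1` a methyl group sits on C2, a cyclopropyl group on N4 and a phenyl ring on C8, and that phenyl ring carries a nitro group in the meta position relative to C8. The five atoms N4, C2, N3, N1 and C8 form an open chain, with N4 and C8 at its two ends. C2 is joined to N4 by a double bond and to N3 by a single bond. N3 carries a formal negative charge and N1 a formal positive charge, and N1 is joined to C8 by a triple bond. The reactant as a whole is neutral. The product `C[c:2]1[n:3][n:1][c:8](-c2cccc([N+](=O)[O-])c2)[n:4]1C1CC1` has one new bond, C8-N4, which closes the chain into a five-membered ring. With the ring written in localised bonds, C2-N4 drops to a single bond, N3-C2 rises to a double bond and C8-N1 drops to a double bond. The formal charges on N3 and N1 are absent from the product. N3 and N1 are ring neighbours and bear no group beyond the ring. N4 now bears C2, C8 and the cyclopropyl group, and C8 bears N4, N1 and the nitro-substituted phenyl ring. Both barriers count from the reactant at its lowest located minimum, at B3LYP-D3(BJ)/def2-SVP, with geometries and harmonic frequencies of that level, as an ideal gas at 298.15 K and 1 atm; in this class one molecule passes through the saddle point. A Gibbs free energy of activation adds to the electronic barrier the changes in zero-point energy, thermal enthalpy and, times minus the temperature, entropy. In free energy the barrier of this step reads 5.6 kcal/mol, in electronic energy 4.5 kcal/mol: they differ by the correction, +1.1 kcal/mol. One molecule keeps its translation and nearly all its rotation: the entropy term alone comes to +2.0 kcal/mol. A median correction of +0.6 kcal/mol comes from 65 counted steps of the class; the range 0.0 kcal/mol to +1.2 kcal/mol covers four of five; the step told here lies inside that range. With 0.6 kcal/mol added, the electronic barrier met the barrier in free energy within 0.6 kcal/mol in at least four of five counted steps; the same serves for a further step of the class. The rule's answer for this step is 5.1 kcal/mol, the calculated barrier 5.6 kcal/mol; they part by 0.5 kcal/mol: inside the margin.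

How often such an estimate holds was counted on some computed cases of the class; for further cases it may hold less often.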